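`COC(=O)CC(C)(C)[c:2]1[n:6][s:5][c:3](=O)[o:7]1>>COC(=O)CC(C)(C)[C:2]#[N+:6][S-:5].O=[C:3]=[O:7]`

`CCC(=O)C(C)(C)[c:2]1[n:6][s:5][c:3](=O)[o:7]1>>CCC(=O)C(C)(C)[C:2]#[N+:6][S-:5].O=[C:3]=[O:7]`

Taken from left to right as drawn, each of the two reactions is a loss of carbon dioxide from a 1,3,4-oxathiazol-2-one to a nitrile sulfide.

Both reactions share one ring: a five-membered ring of two carbons, one nitrogen, one sulfur and one oxygen, with a carbonyl oxygen outside the ring. In it, C2 stands between N6 and O7, and C3, which holds the carbonyl oxygen, stands between S5 and O7. The left-hand side of each reaction is this single neutral molecule. The right-hand side is two molecules: a nitrile sulfide, which holds C2, N6 and S5 in an open chain, and carbon dioxide, made up of C3, O7 and the carbonyl oxygen. Two bonds of the ring are gone on the right-hand side, C2-O7 and S5-C3. There, C2-N6 is drawn as a triple bond, with a formal positive charge on N6 and a formal negative charge on S5, and C3-O7 is a double bond of carbon dioxide. The carbon attached to C2 carries two methyl groups and the changed group. The (methoxycarbonyl)methyl member has a methylene joined to a methyl ester in that position, and the propanoyl member has a ketone carbonyl bearing an ethyl group. The changed group thus stands further off, two bonds from C2, on both sides of each reaction, and on the right-hand side it belongs to the nitrile sulfide.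

The reaction energies compared come from the single level B3LYP-D3(BJ)/def2-SVP, for the gas phase; two reaction energies within 1.0 kcal/mol of each other are too close to call; otherwise the more negative one is named as the lower; reactants and products keep the structures optimised at B3LYP-D3(BJ)/def2-SVP, where their harmonic frequencies are computed as well; one definition serves both members: right-hand side less left-hand side, taken between the separate, relaxed molecules of the two sides; in the free energies the temperature is 298.15 K and each molecule is an ideal gas at 1 atm; both reactions split one molecule into two; the entropy gained with the new free motion enters only the free energy, with a minus sign. In electronic energy the (methoxycarbonyl)methyl member shows a reaction energy of 17.2 kcal/mol, the propanoyl member one of 16.4 kcal/mol, 0.8 kcal/mol from each other: no lower member is named. The (methoxycarbonyl)methyl member has a reaction energy of 2.7 kcal/mol in free energy, the propanoyl member one of 1.6 kcal/mol: a difference of 1.1 kcal/mol, and the propanoyl member lies lower. Run the propanoyl member's reaction forwards and the (methoxycarbonyl)methyl member's backwards, on paper: the energy of that exchange is the propanoyl member's reaction energy less the (methoxycarbonyl)methyl member's. Between electronic energy and free energy the shifts in reaction energy are -14.5 kcal/mol for the (methoxycarbonyl)methyl member, -14.8 kcal/mol for the propanoyl member: the difference goes from -0.8 kcal/mol to -1.1 kcal/mol, a change of 0.3 kcal/mol. Within the class (189 counted pairs from 157 reactions), a reaction energy shifts by 14.0 kcal/mol in the median, a difference by 0.2 kcal/mol (sizes only); eight in ten differences change by 0.5 kcal/mol at most; of 50 pairs with a lower member in electronic energy, that member is still the lower in free energy in 43, the other one in none, and the call is too close in 7; this pair is one of the pairs counted for the class. In the case of one more pair from this class, the difference in electronic energy is kept as the estimate in free energy, with 0.5 kcal/mol either way covering eight cases out of ten; in 43 of the 50 ranked pairs the lower member stays the same; single reaction energies are shifted at least twice as much, 14.0 kcal/mol against 0.2 kcal/mol in the median; the accuracy of the harmonic treatment is not what these counts test. Held against that rule, this pair's difference changes by 0.3 kcal/mol, within the rule's 0.5 kcal/mol; and a ranking is possible in free energy (the propanoyl member lower) but not in electronic energy.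

How often such an estimate holds was counted on some computed cases of the class; for further cases it may hold less often.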